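In `C[O:9][C:2](=O)[C:4](C)=[C:8](C)C>>C[O:9][C:8](C)(C)[C:4](C)=[C:2]=O`, the bond to be made is C8-O9 and the bond to be broken is C2-O9. A carbon-oxygen bond forms, a carbon-oxygen bond breaks, a carbon-carbon single bond becomes a double bond and a carbon-carbon double bond becomes a single bond: this step and the other members of its class, steps that start from one molecule, taken from two public data sets and computed anew, share this pattern of bonds. The class takes in which changing bonds share an atom and leaves out all else in a structure; in size the members go up to 10 non-hydrogen atoms. The reactant is an open-chain methyl ester with a carbon-carbon double bond attached to its carbonyl carbon. That carbonyl carbon is C2, which bears the doubly bonded oxygen, the methoxy oxygen O9 and C4. C4 carries one methyl group and is doubly bonded to C8, and C8 carries two methyl groups. O9 bears a methyl group and is linked to C8 through the chain of C2 and C4. The two structures are isomers, each with seven carbon and two oxygen atoms, and neither has a formal charge. C4-C8 drops to a single bond and C2-C4 rises to a double bond. Each of the four atoms C2, C4, C8 and O9 thus lies on two of the four changing bonds, and at the saddle point these reacting atoms form a ring of four atoms. The product is a ketene with a methoxy group on a saturated carbon: C2 now bears two double bonds, one to oxygen and one to C4, and C8 bears O9, C4 and its two methyl groups. The two barriers told here count from the minimum at the reactant end of the path; in this class one molecule passes through the saddle point; all at B3LYP-D3(BJ)/def2-SVP, geometries and harmonic frequencies too, as an ideal gas at 298.15 K and 1 atm. The Gibbs free energy of activation is the electronic barrier plus the changes in zero-point energy and thermal enthalpy, plus the entropy term, which is minus the temperature times the change in entropy. A correction of -1.3 kcal/mol leads from this step's barrier of 52.5 kcal/mol in electronic energy to 51.2 kcal/mol in free energy. 284 of this class's steps give a median correction of -2.2 kcal/mol; their middle four fifths span -3.3 kcal/mol to -0.7 kcal/mol; the step told here lies inside that range. For a further step of the class: its electronic barrier less 2.2 kcal/mol, margin 1.5 kcal/mol: enough in at least four of five counted steps. 52.5 kcal/mol less 2.2 kcal/mol leaves 50.3 kcal/mol; computed: 51.2 kcal/mol; the gap, 0.9 kcal/mol, lies inside the margin.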